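The forecaster could see the two structures and the bonds that change. It could see no number from the calculation. The drawn reaction is `CC[C:5](C)=[N+:3]=[N-:8].CCOC[C:2]#[CH:7]>>CCOC[C:2]1=[CH:7][N:8]=[N:3][C@@:5]1(C)CC`. As drawn, from left to right, this step is a 1,3-dipolar cycloaddition of a diazo compound to an alkyne. Partner A is `CC[C:5](C)=[N+:3]=[N-:8]`, which bears N3, C5 and N8, and partner B is `[CH:7]#[C:2]COCC`, which bears C2 and C7.

C5 carries a methyl and an ethyl group and is double-bonded to N3, which bears the plus charge, while N8 at the end of the chain bears the minus charge. C2 carries the ethoxymethyl arm, and C7 is the end carbon of the alkyne with its hydrogen. Two bonds form, C5-C2 and N8-C7, so a ring of five atoms closes through C5, C2, C7, N8 and N3. C5-N3 drops to a single bond and C2-C7 drops to a double bond.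

The forecaster reasoned that the two alkyl groups on C5 would make partner A a reactive partner, and that this would bring the barrier down. It expected the methyl and ethyl groups to collide with the ethoxymethyl arm as C5 joined the substituted carbon C2. The forecaster judged that the ether oxygen would pull only weakly. It concluded that the barrier would stand somewhat above what the favourable pairing alone would give.

For the geometry, the forecaster reasoned that the dipole carbon would engage first. It expected the groups on C5 and C2 to stretch that forming bond a little. It expected N8-C7 to be the longer of the two. The forecaster pictured both forming bonds as distant from their final lengths and both partners as already bending, and it concluded that the transition state would be central.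

Now the calculation. In the computed profile, the path runs in one stage. Energies are given in enthalpy at ωB97M-V/def2-TZVP//B3LYP-D3(BJ)/def2-SVP in the gas phase and a barrier is counted from the separated molecules, unless something else is named. The electronic figure comes up as a barrier of 8.7 kcal/mol in electronic energy above the separated molecules at B3LYP-D3(BJ)/def2-SVP in the gas phase. The climb to compare is a barrier of 12.6 kcal/mol in enthalpy above the separated molecules at ωB97M-V/def2-TZVP//B3LYP-D3(BJ)/def2-SVP in the gas phase. The blind forecast of 18.0 kcal/mol for the barrier in enthalpy above the separated molecules at ωB97M-V/def2-TZVP//B3LYP-D3(BJ)/def2-SVP in the gas phase came out 5.4 kcal/mol too high. Across the whole step stands a -58.3 kcal/mol reaction energy in enthalpy between the separate, relaxed molecules of the two sides at ωB97M-V/def2-TZVP//B3LYP-D3(BJ)/def2-SVP in the gas phase.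

What goes into that climb? Bending the first molecule takes 15.2 kcal/mol of electronic energy to distort partner A into its transition-state shape at B3LYP-D3(BJ)/def2-SVP in the gas phase. The alkyne side asks for 10.0 kcal/mol of electronic energy to distort partner B into its transition-state shape at B3LYP-D3(BJ)/def2-SVP in the gas phase. Once bent, the pair meet with an electronic interaction energy of -16.4 kcal/mol between the two distorted partners at the transition state at B3LYP-D3(BJ)/def2-SVP in the gas phase. The frontier orbitals offer a gap of 6.0 eV from the HOMO of partner A to the LUMO of partner B at B3LYP-D3(BJ)/def2-SVP, and also a gap of 6.2 eV from the HOMO of partner B to the LUMO of partner A at B3LYP-D3(BJ)/def2-SVP.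

Next, the geometry of the saddle point. The optimised structure has a C5-C2 distance of 2.33 Å at the transition state. The forecast of 2.25 Å for C5-C2 came out 0.08 Å too short, which counts as a hit. Across the ring sits an N8-C7 distance of 2.27 Å. The forecast of 2.40 Å for N8-C7 came out 0.13 Å too long, which counts as a hit. Even so, the guess that N8-C7 would be the longer of the two forming bonds does not hold: it is the shorter. In the finished ring the same two bonds come to a C5-C2 distance of 1.51 Å at the product end of the path and an N8-C7 distance of 1.43 Å.

How far has the reaction come at the saddle point? By bond order is meant the Wiberg bond order in the IAO basis, by charge the IAO charge, at B3LYP-D3(BJ)/def2-SVP. On the charge side, partner A has given up 0.12 e of charge at the transition state, and partner B has taken up 0.12 e of charge at the transition state. The other three bonds of the ring show C5-N3 with a bond order of 1.29 at the transition state, C2-C7 with a bond order of 2.56 and N3-N8 with a bond order of 2.27. For the new bonds, C5-C2 stands at 27% of its change in bond order, and N8-C7 stands at 24% of its change in bond order. The two forming bonds have made 25% of their change in bond order on average, with a synchronicity of 0.95 at the transition state. The blind forecast that the transition state would be central does not hold: the transition state is early.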